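`CC(C)C/[C:7]([CH-:1][N+:8]#[C:6]C)=[N:4]\C`

The bonds at stake, C6-N4, C1-C7, C6-N8 and C7-N4, can all be read from the reaction as drawn: `CC(C)C/[C:7]([CH-:1][N+:8]#[C:6]C)=[N:4]\C>>CC(C)C[c:7]1[cH:1][n:8][c:6](C)[n:4]1C`. The step drawn here, read from left to right, is a ring closure of a C-imidoyl nitrile ylide to an imidazole.

The reactant, `C[C:6]#[N+:8][CH-:1]/[C:7](CC(C)C)=[N:4]/C`, holds an open chain of five reacting atoms, running C6, N8, C1, C7, N4, and the two ends of that chain are the atoms that have to meet. C6 bears a methyl group and is joined to N8 by a triple bond. N8 carries the formal positive charge. C1 carries the formal negative charge and one hydrogen, and it stands between N8 and C7. C7 bears an isobutyl group and is bonded to C1 by a single bond and to N4 by a double bond. N4 bears a methyl group of its own and has no formal charge. The isobutyl group and the two methyl groups stay attached throughout, and none of their bonds appears among the changes.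

One bond is made in this step: C6-N4 forms, joining the two ends of the chain. No bond breaks as drawn. The other three bonds change order. C1-C7 rises to a double bond. C6-N8, a triple bond in the reactant, drops to a double bond. C7-N4 drops to a single bond. What is new in the product, `C[c:6]1[n:8][cH:1][c:7](CC(C)C)[n:4]1C`, is a five-membered ring of C7, C1, N8, C6 and N4, free of formal charges, in which N4 now bears three bonds to carbon and C6 stands between the two ring nitrogens.

Both barriers are electronic energies in the gas phase, counted from the reactant at its lowest located minimum, on geometries from B3LYP-D3(BJ)/def2-SVP. This step's barrier is 3.6 kcal/mol at M06-2X/def2-TZVP and 1.9 kcal/mol at ωB97M-V/def2-TZVP: it moves by -1.7 kcal/mol. Among the 42 steps of its class computed alike the median move is -1.4 kcal/mol; between -1.8 kcal/mol and +0.9 kcal/mol lie eight of ten: this step lies inside that span. A next step of this class computed alike: its barrier at M06-2X/def2-TZVP plus the class's median, give or take 2.3 kcal/mol, is what to expect at ωB97M-V/def2-TZVP: it held in eight of ten or more of these steps. This step's own sum, 2.2 kcal/mol, misses its barrier at ωB97M-V/def2-TZVP by 0.3 kcal/mol: within the allowance; with nothing added the two barriers lie 1.7 kcal/mol apart; this step is one of the 42 steps counted.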